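`FC(F)[C@H:3]1[CH:8]=[CH:4][O:6]1>>FC(F)/[CH:3]=[CH:8]/[CH:4]=[O:6]`

`C[Si](C)(C)[C@H:3]1[CH:8]=[CH:4][O:6]1>>C[Si](C)(C)/[CH:3]=[CH:8]/[CH:4]=[O:6]`

Each of the two reactions drawn here, read from left to right, is a four-electron ring opening of a 2H-oxete.

One swap separates the two: the group on C3 is difluoromethyl in the difluoromethyl member and trimethylsilyl in the trimethylsilyl member. Everything else in the drawings is identical. Each reactant is an oxete, a four-membered ring of three carbons and one oxygen, with one carbon-carbon double bond in it. Labels, same for both: the ring runs C3, C8, C4, O6 and back to C3. C4-C8 is the ring double bond, and C3 is the saturated ring carbon, carrying one hydrogen and the varied group. O6-C3 breaks, opening the ring. O6-C4 rises to a double bond, C8-C3 rises to a double bond, and C4-C8 drops to a single bond. Note for later: the varied group sits directly on a reacting atom, C3. Products: open-chain unsaturated aldehydes, with C4 as the aldehyde carbon, O6 as its oxygen, and the group on the alkene carbon C3, trans as drawn.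

Gaps of 1.0 kcal/mol or less are left uncalled; the barriers are given in electronic energy, in the gas phase; no structure is optimised anew for either level: the geometries are those of B3LYP-D3(BJ)/def2-SVP; a barrier means, for both members, the height above the reactant at its lowest located minimum.

At B3LYP/def2-SVP the calculation gives 28.0 kcal/mol for the difluoromethyl member and 25.5 kcal/mol for the trimethylsilyl member, a gap of 2.5 kcal/mol with the trimethylsilyl member as the lower.

The difluoromethyl member comes to a barrier of 28.0 kcal/mol at B3LYP-D3(BJ)/def2-SVP, the trimethylsilyl member to one of 25.4 kcal/mol: the trimethylsilyl member has the lower barrier, by 2.6 kcal/mol.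

The barriers move by 0.0 kcal/mol for the difluoromethyl member and by -0.1 kcal/mol for the trimethylsilyl member between B3LYP/def2-SVP and B3LYP-D3(BJ)/def2-SVP; with its sign, as the trimethylsilyl member's barrier less the difluoromethyl member's, the gap reads -2.5 kcal/mol and then -2.6 kcal/mol: a move of 0.1 kcal/mol.

Over 368 counted pairs, made of 264 reactions of this class, 0.5 kcal/mol is the median size of a barrier's move and 0.2 kcal/mol that of a gap's; eight of ten gaps move by 0.4 kcal/mol or less; the order that is called at B3LYP/def2-SVP, in 294 pairs, stands at B3LYP-D3(BJ)/def2-SVP in 290, is turned round in none and is too close to call in 4; this pair is among those counted.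

With a further pair of the class in view, the gap at B3LYP-D3(BJ)/def2-SVP is estimated as the gap at B3LYP/def2-SVP, plus or minus 0.4 kcal/mol in eight cases of ten; against a gap's 0.2 kcal/mol, a barrier's own median move is 0.5 kcal/mol: twice as much or more; how true either level is lies outside these numbers.

The gap of this pair moves by 0.1 kcal/mol, which lies within the 0.4 kcal/mol that covers eight cases of ten; and the order stands: the lower barrier is the trimethylsilyl member's at B3LYP/def2-SVP and at B3LYP-D3(BJ)/def2-SVP.

How often such an estimate holds was counted on some computed cases of the class; for further cases it may hold less often.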